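Bonds to account for in `C1CCC(/[CH:9]=[CH:5]/[CH2:6][N:1]=[N+:3]=[N-:2])C1>>C1CCC([C@@H:9]([N:2]=[N+:3]=[N-:1])[CH:5]=[CH2:6])C1`: N2-C9 has to form and N1-C6 has to break.

The step drawn here, read from left to right, is a [3,3]-sigmatropic shift of an allylic azide (Winstein rearrangement).

Reactant: a ring of five carbons carries C9 as a substituent, and C9 is joined to C5 by a trans double bond, with one hydrogen on each of those two carbons. C5 is bonded to C6, a methylene carbon, and C6 holds the azide through N1. The azide chain as drawn: N1 on carbon, N3 in the centre with a formal plus charge, N2 at the open end with a formal minus charge. So the nitrogen that has to bond to C9 is the terminal one, N2, and the nitrogen that has to lose its carbon is N1.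

Across the three carbons, C5-C9 drops to a single bond and C6-C5 rises to a double bond. C5 sits in the middle of that carbon chain on both sides of the arrow and keeps its hydrogen. N2-N3 and N3-N1 are drawn as double bonds on both sides. The ring takes no part in the bond changes, and the ring carbon joined to C9 carries no label.

The product has the new N2-C9 bond, a vinyl group made of C5 and C6 with C6 as a terminal methylene, and N1 at the open end of the azide with the formal minus charge. C9 now bears the azide through N2, one hydrogen, the ring and C5, four different groups, and the product is drawn as one configuration at that centre.

Counted from the reactant at its lowest located minimum: electronic energies, gas phase, geometries from B3LYP-D3(BJ)/def2-SVP throughout. Between B3LYP-D3(BJ)/def2-SVP and ωB97M-V/def2-TZVP this step's barrier moves by +2.7 kcal/mol: from 23.5 kcal/mol to 26.2 kcal/mol. Among the 46 steps of its class computed alike the median move is +2.6 kcal/mol; between +2.3 kcal/mol and +3.3 kcal/mol lie eight of ten: this step lies inside that span. For a next step of this class computed alike: add the class's median to the barrier at B3LYP-D3(BJ)/def2-SVP and allow for 0.7 kcal/mol: in eight of ten or more of these steps the sum lay that near the barrier at ωB97M-V/def2-TZVP. For this step the sum is 26.1 kcal/mol and the barrier at ωB97M-V/def2-TZVP 26.2 kcal/mol: 0.1 kcal/mol apart, within the allowance; taken as it is, the barrier at B3LYP-D3(BJ)/def2-SVP misses that at ωB97M-V/def2-TZVP by 2.7 kcal/mol; this step is itself among the 46 steps counted.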